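Let me start with what is drawn. There are four furans: `Cl[c:6]1[cH:7][cH:2][cH:4]o1`, `Br[c:6]1[cH:7][cH:2][cH:4]o1`, `CO[c:6]1[cH:7][cH:2][cH:4]o1` and `CC[c:6]1[cH:7][cH:2][cH:4]o1`. Each meets the same partner, `[CH2:1]=[C:9](F)C=O`. In the furan, C6 and C4 are the two carbons beside the ring oxygen. C4 bears only a hydrogen. C6 bears the group that varies: chlorine, bromine, a methoxy group or an ethyl group. The varied group sits directly on a reacting atom. On the partner, C9 carries a fluorine and the aldehyde group. C1 is the methylene end.

I write one member out in full, the chloro one: `Cl[c:6]1o[cH:4][cH:2][cH:7]1.O=C[C:9](F)=[CH2:1]>>O=C[C@@:9]1(F)[C@H:4]2O[C@:6](Cl)([CH:7]=[CH:2]2)[CH2:1]1`. C6-C1 forms. C4-C9 forms. Those are the two new bonds. C6, C1, C9, C4, C2 and C7 make a ring of six atoms at the transition state. C6-C7 drops to a single bond. C2-C4 drops to a single bond. C1-C9 drops to a single bond. C7-C2 rises to a double bond. The ring oxygen stays, now bridging C4 and C6.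

I sort the members by the atom attached to C6. The chloro and bromo members attach a halogen. The methoxy member attaches an oxygen. The ethyl member attaches a carbon.

What should that do to the climb? The forecaster reasoned that the ranking would rest on what the group at C6 does to the furan. It thought that donation from the furan would drive the reaction. The forecaster expected that the methoxy group would be the strongest donor and would give the lowest barrier. The ethyl group was thought to be a weak donor and should come next. The forecaster judged that both halogens would deactivate the furan relative to the ethyl member. It argued that chlorine would pull density from the ring more strongly than bromine. The forecaster expected that the bromo member would sit just below the chloro member.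

I need a yardstick now. Barriers are counted from the separated molecules; unless something else is named they are given in electronic energy, in the gas phase, at ωB97M-V/def2-TZVP//B3LYP-D3(BJ)/def2-SVP.

Now the barriers. The blind forecast that the barriers would rise in the order the methoxy member, the ethyl member, the bromo member and the chloro member holds as far as the calculation tells them apart: in rising order of the barrier in electronic energy above the separated molecules at ωB97M-V/def2-TZVP//B3LYP-D3(BJ)/def2-SVP in the gas phase: the methoxy member, 16.9 kcal/mol, and the ethyl member, 17.7 kcal/mol, about the same; the bromo member, 18.8 kcal/mol, and the chloro member, 18.8 kcal/mol, about the same. Across the series I note a range of 1.9 kcal/mol between the lowest and the highest value of the barrier in electronic energy above the separated molecules at ωB97M-V/def2-TZVP//B3LYP-D3(BJ)/def2-SVP in the gas phase in the series.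

Next comes the energy of the whole reaction. I begin with a reaction energy for the chloro member of -16.5 kcal/mol in electronic energy between the separate, relaxed molecules of the two sides at ωB97M-V/def2-TZVP//B3LYP-D3(BJ)/def2-SVP in the gas phase. For the bromine compound I note a reaction energy for the bromo member of -16.4 kcal/mol in electronic energy between the separate, relaxed molecules of the two sides at ωB97M-V/def2-TZVP//B3LYP-D3(BJ)/def2-SVP in the gas phase. The oxygen-bound group brings a reaction energy for the methoxy member of -17.5 kcal/mol in electronic energy between the separate, relaxed molecules of the two sides at ωB97M-V/def2-TZVP//B3LYP-D3(BJ)/def2-SVP in the gas phase. The carbon-bound group brings a reaction energy for the ethyl member of -14.8 kcal/mol in electronic energy between the separate, relaxed molecules of the two sides at ωB97M-V/def2-TZVP//B3LYP-D3(BJ)/def2-SVP in the gas phase.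

Does the reaction energy go along with the barrier here?

Among the four members, in two of the three pairs that differ in both, the lower barrier in electronic energy above the separated molecules at ωB97M-V/def2-TZVP//B3LYP-D3(BJ)/def2-SVP in the gas phase goes with the higher reaction energy between the separate, relaxed molecules of the two sides, in the other one with the lower: the two do not go one way together; in one further pair the barrier differs though the reaction energy does not.

I turn to the saddle point itself. The charges are IAO charges and the bond orders are of Wiberg's kind, in the IAO basis, at B3LYP-D3(BJ)/def2-SVP. The transition state is central in all four members.

I take the new bonds one at a time. At the carbon with the varied group, in rising order of the length of C6-C1 at the transition state: the ethyl member, 1.89 Å, and the bromo member, 1.92 Å, and the chloro member, 1.92 Å, about the same; the methoxy member, 1.96 Å. At the opposite end of the furan, in rising order of the length of C4-C9 at the transition state: the methoxy member, 2.32 Å; the chloro member, 2.44 Å, and the bromo member, 2.45 Å, and the ethyl member, 2.45 Å, about the same.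

How far has each bond come in bond order? I take the methoxy member. C6-C1 stands at 54% of its change in bond order at the transition state of the methoxy member, and C4-C9 stands at 32% of its change in bond order. Now the ethyl member. C6-C1 stands at 59% of its change in bond order at the transition state of the ethyl member, and C4-C9 stands at 26% of its change in bond order. The two halogen members remain. At the transition state of the bromo member, C6-C1 is further along than C4-C9, and at the transition state of the chloro member, C4-C9 is less advanced than C6-C1.

Charges are my last stop. On the methylene carbon, in rising order of the charge on C1 at the transition state: the methoxy member, -0.32 e; the chloro member, -0.29 e, and the ethyl member, -0.29 e, and the bromo member, -0.28 e, about the same. On the carbon that carries the group, in rising order of the charge on C6 at the transition state: the bromo member, 0.13 e; the chloro member, 0.18 e; the ethyl member, 0.22 e; the methoxy member, 0.39 e.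

Does the charge on C6 go along with the barrier?

Among the four members, in every pair that differs in both, the lower barrier in electronic energy above the separated molecules at ωB97M-V/def2-TZVP//B3LYP-D3(BJ)/def2-SVP in the gas phase goes with the more positive charge on C6 at the transition state.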